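On seeing the two structures, the forecaster thought of a ring closure in which both new bonds would be made in one event. What can be read off the drawings without any help? Partner A is `CC[C:6](C)=[N+:2]=[N-:7]`, which bears N2, C6 and N7, and partner B is `[CH:5]#[C:1]C`, which bears C1 and C5. The whole reaction is `CC[C:6](C)=[N+:2]=[N-:7].C[C:1]#[CH:5]>>CC[C@@:6]1(C)[N:2]=[N:7][C:1](C)=[CH:5]1`. In partner A, C6 bears an ethyl and a methyl group and is joined to N2, which is joined to the terminal N7. In partner B, C1 bears a methyl group and C5 a hydrogen. C6-C5 forms and N7-C1 forms, and the product `CC[C@]1(C)C=C(C)N=N1` contains a ring of five atoms.

The forecaster reasoned that the two alkyl groups on C6 would push up the filled frontier orbital of partner A and make C6 its nucleophilic end. It reasoned that partner B carries nothing to help the reaction along, so the electronic part of the barrier was expected to be middling. Bringing two molecules into one was expected to add an entropic cost in free energy on top of that. The forecaster judged that making two new sigma bonds would release a lot of free energy, so that the transition state should come early and should have both new bonds still long. The nucleophilic carbon was expected to run ahead of the terminal nitrogen, so that the contact at C6 should be the shorter one and the contact at N7 the longer one.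

What has to be known to begin with? Whether there is one saddle point and what it looks like. In the calculation the path has a single stage, and the saddle point carries a single imaginary frequency of 447i cm-1. There the reacting atoms form a ring of five atoms.

How long is the carbon-carbon contact in that ring? The optimised structure has C6-C5 at 2.23 Å at the transition state. On this length, the forecast of 2.25 Å for C6-C5 is 0.02 Å longer than the calculated value and counts as a hit. For scale, the same pair of atoms ends as C6-C5 at 1.50 Å at the product end of the path.

And the nitrogen-carbon contact? The saddle point shows N7-C1 at 2.39 Å at the transition state. The forecast of 2.55 Å for N7-C1 is 0.16 Å longer than the calculated value. This pair of atoms ends as N7-C1 at 1.44 Å at the product end of the path.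

A length alone does not say how much bond there is, and a second measure is needed. For what comes next, bond orders are Wiberg bond orders in the IAO basis and charges are IAO charges, at B3LYP-D3(BJ)/def2-SVP. The analysis finds C6-C5 with a bond order of 0.29 at the transition state and N7-C1 with a bond order of 0.22. The bonds already present in the two partners appear as C6-N2 with a bond order of 1.28, C5-C1 with a bond order of 2.58 and N2-N7 with a bond order of 2.27. Counted over the whole change, the two forming bonds have made 25% of their change in bond order on average. Where along the path does that put the saddle point? The blind forecast that the transition state would be early holds: this is an early transition state.

Does charge pass between the two molecules on the way up? By the computed charges, partner A has given up 0.10 e of charge at the transition state.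

What remains is the height of the climb, and a convention has to be fixed before any energy is named: the level is ωB97M-V/def2-TZVP//B3LYP-D3(BJ)/def2-SVP in the gas phase and the energies are given in free energy (low modes after Grimme, 1 atm), unless something else is named; a barrier is counted from the separated molecules. What does it cost to bend each molecule into shape, and what comes back from their contact? In the decomposition, the 15.2 kcal/mol of electronic energy to distort partner A, the 8.2 kcal/mol of electronic energy to distort partner B and the electronic interaction energy of -13.1 kcal/mol between them add up to the barrier of 10.3 kcal/mol in electronic energy above the separated molecules at B3LYP-D3(BJ)/def2-SVP in the gas phase. The product side is reached with a -42.3 kcal/mol reaction energy in free energy (low modes after Grimme, 1 atm) between the separate, relaxed molecules of the two sides at ωB97M-V/def2-TZVP//B3LYP-D3(BJ)/def2-SVP in the gas phase. The climb itself comes out as a barrier of 26.2 kcal/mol in free energy (low modes after Grimme, 1 atm) above the separated molecules at ωB97M-V/def2-TZVP//B3LYP-D3(BJ)/def2-SVP in the gas phase. As to that height, the blind forecast of 28.0 kcal/mol for the barrier in free energy (low modes after Grimme, 1 atm) above the separated molecules at ωB97M-V/def2-TZVP//B3LYP-D3(BJ)/def2-SVP in the gas phase lies 1.8 kcal/mol over the calculated value and counts as a hit.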